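On seeing `C[C@@H:4]([C:2]#[CH:7])[CH2:3][CH3:9]`, the forecaster pictured a ring of reacting atoms made of H9, C9, C3, C4, C2 and C7. What the drawn structures show is plain enough. C7-H9 forms, C9-H9 breaks and C3-C4 breaks, and the products are `[CH2:9]=[CH2:3]` and `C[CH:4]=[C:2]=[CH2:7]`.

How high would the barrier be? The forecaster reasoned that only carbon and hydrogen take part, so the step should be costly. It reasoned that the linear alkyne unit would have to bend for C7 to reach H9. The forecaster thought the alkyne's in-plane pi bond should be well placed to take up the hydrogen. The methyl group on C4 was expected to weaken C3-C4 and to help the substituted allene, which should bring the barrier down somewhat. The forecaster argued that H9 sits in a strong primary bond to carbon, which should push the barrier up. It reasoned that the functional and its small basis would underestimate barriers of this kind, and it guessed accordingly.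

Where would the hydrogen sit? The forecaster thought that a hydrogen handed from one carbon to another in a cyclic transition state should be held about evenly by both. It expected the forming bond to be slightly the longer of the two.

How would the transition state look overall? The forecaster reasoned that the costly products should push the saddle point toward the product side. It judged that the evenly held hydrogen and an incomplete cleavage of the carbon skeleton would offset this, and it guessed a central transition state.

The energies at B97-D3/def2-mSVP are electronic energies in the gas phase, each side as the set optimised it, the molecules of a side together as one complex: the energies and the saddle point come from the data set of Grambow, Pattanaik and Green, which checked that the motion of the imaginary mode fits the bonds that change and reports no path followed down from the saddle point. Ours, at B3LYP-D3(BJ)/def2-SVP on the set's geometries, are the bond orders (Wiberg, IAO basis), the IAO charges and any energy named at that level.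

What does the geometry say about the new bond to hydrogen? The optimised saddle point has C7-H9 at 1.29 Å at the transition state, beside C7-H9 at 1.09 Å in the products' complex. On this length, the blind forecast of 1.40 Å for C7-H9 at the transition state was 0.11 Å too long, which counts as a hit.

And the bond that gives the hydrogen up? The reactant has C9-H9 at 1.10 Å in the reactant, and the saddle point shows C9-H9 at 1.47 Å at the transition state. The forecast of 1.37 Å for C9-H9 was 0.10 Å too short, which counts as a hit. The guess that the forming bond would be slightly the longer did not hold, however: at the saddle point C7-H9 is shorter than C9-H9.

What of the carbon skeleton? In the reactant the calculation finds C3-C4 at 1.55 Å in the reactant, and the saddle point has C3-C4 at 2.11 Å at the transition state. The bond orders there include a bond order of 0.47 for C3-C4, a bond order of 1.45 for C9-C3 and a bond order of 1.47 for C4-C2. The alkyne bond appears with a bond order of 2.26 for C2-C7.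

How far has each bond come? For the two bonds to hydrogen, C7-H9 stands at 58% of its change in bond order, and C9-H9 stands at 60% of its change in bond order. For the carbon-carbon bond, C3-C4 stands at 52% of its change in bond order. Over all of them, on average the three forming and breaking bonds stand at 57% of their change in bond order, and the six changing bonds give a synchronicity of 0.96 at the transition state. As to the look of the saddle point: the blind forecast that the transition state would be central holds: the saddle point is central.

Does the hydrogen carry charge? The analysis assigns a charge of 0.13 e on H9 in the reactant and a charge of 0.15 e on H9 at the transition state.

What do the energies come to? The step has a reaction energy that comes to 18.3 kcal/mol. The way back meets a reverse barrier of 27.7 kcal/mol above the products' complex. In the forward direction the computed result is a 46.0 kcal/mol barrier above the reactant. Against that figure, the blind forecast of 56.0 kcal/mol for the barrier was 10.0 kcal/mol too high.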